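How far does the barrier for passing an oxygen atom from a peroxy acid to an alkene move when only the aryl group of the acid is changed, and which other quantity moves with it? The 3,5-difluorophenyl member shows the reaction as drawn: `CC(=O)O[CH:8]=[CH2:6].Fc1cc(F)cc([C:2](=[O:7])[O:10][OH:5])c1>>CC(=O)O[C@H:8]1[CH2:6][O:5]1.Fc1cc(F)cc([C:2]([OH:7])=[O:10])c1`. The alkene `[CH2:6]=[CH:8]OC(C)=O` is common to all four members, and the product `CC(=O)O[C@H:8]1[CH2:6][O:5]1` of this member carries a three-membered ring of two carbons and one oxygen. O5 leaves the peroxy group and bonds to both alkene carbons: C6-O5 and C8-O5 form, and O5-O10 breaks. H5 moves across the acid: O5-H5 breaks and H5-O7 forms. In the same step C6-C8 drops to a single bond, C2-O7 drops to a single bond and O10-C2 rises to a double bond.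

What differs is the group on C2, the carbonyl carbon of the acid. That group is joined to C2 through one ring carbon, and every substituent on the ring lies beyond that carbon. The acids of the 3-nitrophenyl member, `[O:7]=[C:2]([O:10][OH:5])c1cccc([N+](=O)[O-])c1`, and of the 3-cyanophenyl member, `N#Cc1cccc([C:2](=[O:7])[O:10][OH:5])c1`, each carry one group, at a meta position of the ring. The acid of the 3,5-difluorophenyl member, `[O:7]=[C:2]([O:10][OH:5])c1cc(F)cc(F)c1`, carries a fluorine at each of the two meta positions. The acid of the pentafluorophenyl member, `[O:7]=[C:2]([O:10][OH:5])c1c(F)c(F)c(F)c(F)c1F`, carries fluorine on all five remaining ring carbons, including the two next to the carbon bonded to C2.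

How high are the barriers? What follows is electronic energy at ωB97M-V/def2-TZVP on geometries from B3LYP-D3(BJ)/def2-SVP in the gas phase wherever nothing else is named, with each barrier counted from the separated molecules. Set side by side, the barrier in electronic energy above the separated molecules at ωB97M-V/def2-TZVP//B3LYP-D3(BJ)/def2-SVP in the gas phase for the 3,5-difluorophenyl member, 21.6 kcal/mol, and that for the 3-nitrophenyl member, 20.9 kcal/mol, are about the same. In the remaining pair, the barrier in electronic energy above the separated molecules at ωB97M-V/def2-TZVP//B3LYP-D3(BJ)/def2-SVP in the gas phase for the pentafluorophenyl member, 19.9 kcal/mol, is lower than that for the 3-cyanophenyl member, 21.1 kcal/mol. The four values span a range of 1.7 kcal/mol between the lowest and the highest value of the barrier in electronic energy above the separated molecules at ωB97M-V/def2-TZVP//B3LYP-D3(BJ)/def2-SVP in the gas phase in the series.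

Does the reaction energy change along with the barrier? In rising order of the reaction energy in electronic energy between the separate, relaxed molecules of the two sides at ωB97M-V/def2-TZVP//B3LYP-D3(BJ)/def2-SVP in the gas phase: the 3-nitrophenyl member, -52.0 kcal/mol, and the 3-cyanophenyl member, -51.9 kcal/mol, and the pentafluorophenyl member, -51.8 kcal/mol, and the 3,5-difluorophenyl member, -51.6 kcal/mol, about the same.

How far have the bonds travelled at the saddle point, and how evenly? By bond order is meant the Wiberg bond order in the IAO basis, by charge the IAO charge, at B3LYP-D3(BJ)/def2-SVP. The transition state is early in all four members. Member by member, on average the several forming and breaking bonds stand at 25% of their change in bond order at the transition state of the 3,5-difluorophenyl member, and on average the several forming and breaking bonds stand at 24% of their change in bond order at the transition state of the 3-nitrophenyl member. For the other two, on average the several forming and breaking bonds stand at 24% of their change in bond order at the transition state of the 3-cyanophenyl member, and on average the several forming and breaking bonds stand at 23% of their change in bond order at the transition state of the pentafluorophenyl member. The evenness of these changes comes out as a synchronicity of 0.64 at the transition state of the 3,5-difluorophenyl member, set beside a synchronicity of 0.63 at the transition state of the 3-nitrophenyl member. The other two members have a synchronicity of 0.63 at the transition state of the 3-cyanophenyl member and a synchronicity of 0.62 at the transition state of the pentafluorophenyl member.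

What do the distances look like? The optimised structure of the 3,5-difluorophenyl member has C6-O5 at 2.04 Å and C8-O5 at 2.18 Å and H5-O7 at 1.68 Å and O5-O10 at 1.83 Å at the transition state of the 3,5-difluorophenyl member. That of the pentafluorophenyl member has C6-O5 at 2.07 Å and C8-O5 at 2.21 Å and H5-O7 at 1.71 Å and O5-O10 at 1.82 Å at the transition state of the pentafluorophenyl member.

What charge does O7, the oxygen that takes up H5, carry at the saddle point? The calculation has O7 with a charge of -0.53 e at the transition state of the 3-nitrophenyl member, O7 with a charge of -0.53 e at the transition state of the 3-cyanophenyl member and O7 with a charge of -0.53 e at the transition state of the 3,5-difluorophenyl member. Beside these stands O7 with a charge of -0.51 e at the transition state of the pentafluorophenyl member.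

How do the bonds to H5 stand against the others in the pentafluorophenyl member? O5-O10 is further along than O5-H5 at the transition state of the pentafluorophenyl member, and at the transition state of the pentafluorophenyl member, O5-H5 is less advanced than C6-O5. H5-O7 and O5-H5 are about equally far along at the transition state of the pentafluorophenyl member.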